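`c1cc(/[CH:7]=[CH:5]\[CH2:2][O:3][CH:9]=[CH2:8])ccn1`

I start with the ring. Six atoms take part: C7, C5, C2, O3, C9, C8. In the reactant `c1cc(/[CH:7]=[CH:5]\[CH2:2][O:3][CH:9]=[CH2:8])ccn1` five bonds already link them in a chain. The two ends, C8 and C7, are not yet joined.

I walk the chain. C7 carries the pyridine ring and is drawn with a double bond to C5. C5 is tied to the methylene carbon C2. C2 hangs on O3. O3 leads on to C9, and C9 is drawn with a double bond to the terminal carbon C8.

Now the product, `c1cc([C@H:7]([CH2:8][CH:9]=[O:3])[CH:5]=[CH2:2])ccn1`. C8-C7 forms. O3-C2 breaks. One bond made, one bond lost. The other four shift with them. C9-O3 rises to a double bond, which gives the aldehyde. C2-C5 rises to a double bond, which gives the vinyl group. C8-C9 drops to a single bond. C5-C7 drops to a single bond. C7 ends with four different neighbours, so a stereocentre appears there.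

At the saddle point the reacting atoms form a ring of six atoms, and its shape is a chair. That settles the step.

How high is the barrier? And what does that word mean for this one saddle point? I fix a convention before I quote anything: energies are given in electronic energy at ωB97M-V/def2-TZVP//B3LYP-D3(BJ)/def2-SVP in the gas phase, unless something else is named, and a barrier is counted from the reactant at its lowest located minimum.

On those terms the chair stands at a 36.0 kcal/mol barrier in electronic energy above the reactant at its lowest located minimum at ωB97M-V/def2-TZVP//B3LYP-D3(BJ)/def2-SVP in the gas phase.

From where do I count? There is one molecule here, but there are two starting points. The path from the saddle point ends in a minimum of its own on the reactant side. Counting from there, I get a 33.9 kcal/mol barrier in electronic energy above the minimum at the reactant end of the path at ωB97M-V/def2-TZVP//B3LYP-D3(BJ)/def2-SVP in the gas phase.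

Next, the level of theory. I keep the geometries and change the method. The computed values stand side by side: on the geometries optimised at B3LYP-D3(BJ)/def2-SVP, the saddle point's and those of the minima on both sides, the barrier in electronic energy above the reactant at its lowest located minimum in the gas phase comes to 30.4 kcal/mol at B3LYP-D3(BJ)/def2-SVP, 36.1 kcal/mol at M06-2X/6-311+G(d,p), 33.4 kcal/mol at PBE0-D3(BJ)/def2-SVP and 36.0 kcal/mol at ωB97M-V/def2-TZVP.

What are the shifts against the geometry's own level? For one functional, in electronic energy in the gas phase, the change from B3LYP-D3(BJ)/def2-SVP to M06-2X/6-311+G(d,p)//B3LYP-D3(BJ)/def2-SVP raises the barrier, counted from the reactant at its lowest located minimum, by 5.7 kcal/mol. For another, in electronic energy in the gas phase, the change from B3LYP-D3(BJ)/def2-SVP to PBE0-D3(BJ)/def2-SVP//B3LYP-D3(BJ)/def2-SVP raises the barrier, counted from the reactant at its lowest located minimum, by 3.1 kcal/mol.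

What does a surrounding medium do to the barrier? I go through the four cases one by one. Going from the gas phase to a conductor-like polarizable continuum model of toluene at B3LYP-D3(BJ)/def2-SVP, in electronic energy, moves the barrier, counted from the reactant at its lowest located minimum, by 0.8 kcal/mol, which counts as about the same. Going from the gas phase to the SMD (solvation model based on density) continuum model of toluene at B3LYP-D3(BJ)/def2-SVP, in electronic energy, moves the barrier, counted from the reactant at its lowest located minimum, by 0.6 kcal/mol, which counts as about the same. Going from the gas phase to a conductor-like polarizable continuum model of acetonitrile at B3LYP-D3(BJ)/def2-SVP, in electronic energy, lowers the barrier, counted from the reactant at its lowest located minimum, by 1.6 kcal/mol. Going from the gas phase to the SMD (solvation model based on density) continuum model of acetonitrile at B3LYP-D3(BJ)/def2-SVP, in electronic energy, lowers the barrier, counted from the reactant at its lowest located minimum, by 1.3 kcal/mol.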